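`C[C:1](=[O:5])[CH:6](C)[N:3](C)O.[OH2:7]>>C[C:1]([OH:5])([N:3](C)O)[CH:6](C)[OH:7]` Which atom of the ketone group, of the water molecule or of the hydroxylamine group changes its charge most toward the negative on the way to the transition state? As drawn, an aminoketone that bears a hydroxyl and a methyl group on nitrogen meets one water molecule, and the product is a diol with the nitrogen on the former carbonyl carbon. The bonds C1-N3, O5-H7 and C6-O7 form; O7-H7 and C6-N3 break. In the calculation, where the path begins, the two partners lie side by side in one complex.

Reactant end of the path, transition state, product end: in that order, the named atoms' IAO charges, at B3LYP-D3(BJ)/def2-SVP, in e: C1 0.39, 0.32, 0.29; O5 -0.42, -0.66, -0.57; H7 0.33, 0.33, 0.34; O7 -0.71, -0.62, -0.53; C6 -0.05, 0.07, 0.08; N3 -0.08, -0.03, -0.09. O5 is the oxygen of the ketone group, double-bonded to C1 in the drawing and bearing the former H7 in the product; among the named atoms O5 has become more negative by 0.24 e on the way to the transition state, more than any other. C6 is the methine carbon next to the carbonyl group, the atom that exchanges its nitrogen for the oxygen of water; on the way to the transition state C6 has become more positive by 0.12 e: the largest such shift among the named atoms.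

Again reactant end, transition state, product end of the path: the Wiberg orders (IAO basis, at B3LYP-D3(BJ)/def2-SVP) of the bonds that change: C1-N3 0.03, 0.82, 0.98; O5-H7 0.00, 0.23, 0.81; C6-O7 0.01, 0.30, 0.95; O7-H7 0.81, 0.65, 0.05; C6-N3 0.99, 0.37, 0.01; C1-O5 1.82, 1.15, 0.93. The reacting atoms form a ring of six atoms at the transition state, in which N3 passes from C6 to the neighbouring carbon and H7 passes from the water oxygen to the carbonyl oxygen; at the transition state C1-N3, which forms, has gone through 82% of its change in bond order, the most among the bonds that form or break, and O7-H7, which breaks, through 22%, the least. The synchronicity at the transition state is 0.70: it is counted only over the bonds that form or break (C1-N3, O5-H7, C6-O7, O7-H7 and C6-N3), not over those that only change their order, and 1 would mean that all of them have gone through the same share of their change in bond order. Added up over the changing bonds that end at one atom, the Wiberg orders at the reactant end of the path, at the transition state and at the product end come to: O5 (O5-H7 and C1-O5): 1.82, 1.38, 1.74, lowest at the transition state; C6 (C6-O7 and C6-N3): 1.00, 0.67, 0.96, lowest at the transition state. For the passage of nitrogen, hydroxyl group and hydrogen through this ring the calculation gives a barrier of 47.8 kcal/mol in electronic energy above the separated molecules at ωB97M-V/def2-TZVP//B3LYP-D3(BJ)/def2-SVP in the gas phase.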